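Which bonds change when this propargyl sulfinate becomes its allenyl sulfone, and what can I say about the barrier of that step?

Look at the groups on the reacting atoms in `C[S@:4](=O)[O:3][CH2:7][C:2]#[C:6]c1cccc(C#N)c1>>C[S@:4](=O)(=[O:3])[C:6](c1cccc(C#N)c1)=[C:2]=[CH2:7]`: S4 carries a methyl group and a second oxygen besides O3, and C6 carries a benzene ring with a cyano group meta to the point of attachment. The step drawn here, read from left to right, is a [2,3] rearrangement of a propargyl sulfinate to an allenyl sulfone.

In the reactant, O3 links S4 to C7, a methylene carbon, and C7 is bonded to C2, which shares the triple bond C6-C2 with the aryl-bearing C6. S4 has three neighbours in the reactant and four in the product. The new bond is C6-S4, which joins the sulfur directly to that aryl-bearing carbon. C7-O3 breaks, and C7 has no oxygen neighbour in the product. O3-S4 rises to a double bond, which gives the product a sulfone with two doubly bonded oxygens on S4. C2-C7 rises to a double bond, and C6-C2, triple in the reactant, is double in the product. C2 is then the middle carbon of the allene, with a double bond to each neighbour, and C7 is its methylene end with two hydrogens. C6 in the product carries the aryl ring, the sulfonyl sulfur S4 and the double bond to C2. At the saddle point the reacting atoms form a ring of five atoms.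

Every barrier here is an electronic energy at B3LYP-D3(BJ)/def2-SVP; the geometries are those optimised in the gas phase, and a solvent model enters by single-point energies on them; a barrier is counted from the reactant at its lowest located minimum. This step has a barrier of 33.3 kcal/mol in the gas phase and one of 30.5 kcal/mol in a conductor-like polarizable continuum model of acetonitrile; that makes a shift of -2.8 kcal/mol. Looking at all 79 counted steps of this class, the median shift of the barrier is -1.9 kcal/mol; eight of ten lie between -3.1 kcal/mol and -1.3 kcal/mol; this step, itself counted, lies within that span. With a further step of the class in view, to get the barrier in the conductor-like model of acetonitrile, take 1.9 kcal/mol off the one in the gas phase; the margin on that is 1.2 kcal/mol, the span's greatest distance from the median; what the margin covers is the shift's spread among the counted steps, not a model's error; at 1.2 kcal/mol the margin is over half of the median's 1.9 kcal/mol: the rule says which way the barrier shifts rather than how far. Carried out on this step, the rule gives 33.3 kcal/mol less 1.9 kcal/mol, that is 31.4 kcal/mol; the calculation in the conductor-like model of acetonitrile gives 30.5 kcal/mol, so that 0.9 kcal/mol lies between the two, inside the margin; had nothing been taken off, 2.8 kcal/mol would lie between the two. Oxidised sulfur needs a larger basis than def2-SVP. With the geometries unchanged, a better level, ωB97M-V/def2-TZVP, gives this step a gas-phase barrier of 27.7 kcal/mol.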